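`O=c1[cH:3][cH:7][cH:5][cH:9]o1` is a six-membered ring that holds one ring oxygen and a carbonyl group. In it, C9 is bonded to the ring oxygen, and C3 is bonded to the carbonyl carbon. In `[CH2:6]=[CH:2]N(C)C(C)=O`, C2 carries a nitrogen that also bears a methyl group and an acetyl group, while C6 is a plain methylene end. As drawn, the step runs `O=c1o[cH:9][cH:5][cH:7][cH:3]1.CC(=O)N(C)[CH:2]=[CH2:6]>>CC(=O)N(C)[C@@H:2]1[C@@H:9]2OC(=O)[C@@H:3]([CH:7]=[CH:5]2)[CH2:6]1`. As drawn, from left to right, this step is a Diels-Alder reaction of a 2-pyrone with an alkene. Two bonds form, C3-C6 and C9-C2. C7-C5 rises to a double bond, and C3-C7, C5-C9 and C6-C2 each drop to a single bond. The carbonyl carbon and the ring oxygen remain as a two-atom bridge between C3 and C9.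

How high is the saddle point between these two ends? In which kind of energy is that height stated, and from which zero is it counted?

Unless something else is named, an energy here is an electronic energy at ωB97M-V/def2-TZVP on geometries from B3LYP-D3(BJ)/def2-SVP in the gas phase, and a barrier is counted from the separated molecules. This step has a 22.0 kcal/mol barrier in electronic energy above the separated molecules at ωB97M-V/def2-TZVP//B3LYP-D3(BJ)/def2-SVP in the gas phase.

Zero-point energy is the next term to enter, and the calculation then has a 23.6 kcal/mol barrier in electronic energy with zero-point energy above the separated molecules at ωB97M-V/def2-TZVP//B3LYP-D3(BJ)/def2-SVP in the gas phase. The enthalpy of activation is the difference in enthalpy between the transition state and the reactants, the heat needed to reach the saddle point at constant pressure. For this step the value is a 22.8 kcal/mol barrier in enthalpy above the separated molecules at ωB97M-V/def2-TZVP//B3LYP-D3(BJ)/def2-SVP in the gas phase. The move to free energy brings a 37.4 kcal/mol barrier in free energy (harmonic, 1 atm) above the separated molecules at ωB97M-V/def2-TZVP//B3LYP-D3(BJ)/def2-SVP in the gas phase. The treatment of low modes is a further choice, and it leads to a 37.9 kcal/mol barrier in free energy (low modes after Grimme, 1 atm) above the separated molecules at ωB97M-V/def2-TZVP//B3LYP-D3(BJ)/def2-SVP in the gas phase. The standard state remains to be chosen. One choice gives a 35.5 kcal/mol barrier in free energy (harmonic, 1 M) above the separated molecules at ωB97M-V/def2-TZVP//B3LYP-D3(BJ)/def2-SVP in the gas phase, and with the other treatment of the low modes the result is a 36.0 kcal/mol barrier in free energy (low modes after Grimme, 1 M) above the separated molecules at ωB97M-V/def2-TZVP//B3LYP-D3(BJ)/def2-SVP in the gas phase.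

So far the zero has been the pair of separated molecules. From the other zero the calculation finds a 30.5 kcal/mol barrier in electronic energy above the complex of the two partners at ωB97M-V/def2-TZVP//B3LYP-D3(BJ)/def2-SVP in the gas phase. The free-energy counterpart is a 33.1 kcal/mol barrier in free energy (low modes after Grimme, 1 M) above the complex of the two partners at ωB97M-V/def2-TZVP//B3LYP-D3(BJ)/def2-SVP in the gas phase. Counted from the complex of the two partners the barrier in electronic energy at B3LYP-D3(BJ)/def2-SVP in the gas phase is 11.0 kcal/mol higher than counted from the separated molecules. Keep basis-set superposition in mind: with a double-zeta basis, partners that sit close use each other's basis functions, so the complex and the saddle point both come out a few kcal/mol too low relative to the separated molecules.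

Where does the step lead? It has a reaction energy of -17.1 kcal/mol in electronic energy between the minima at the two ends of the path at ωB97M-V/def2-TZVP//B3LYP-D3(BJ)/def2-SVP in the gas phase. It also has a reaction energy of -9.6 kcal/mol in electronic energy between the minima at the two ends of the path at B3LYP-D3(BJ)/def2-SVP in the gas phase.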